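Student: In the rearrangement `CO/[CH:8]=[CH:9]\[CH2:6][O:5][CH:7]=[CH2:1]>>CO[C@H:8]([CH2:1][CH:7]=[O:5])[CH:9]=[CH2:6]`, where along the path does the transition state lie, and how do the two main bond changes share the path?

Let us begin with what the drawing of `CO/[CH:8]=[CH:9]\[CH2:6][O:5][CH:7]=[CH2:1]` shows. O5 is an ether oxygen between two carbon pieces. On one side it is bonded to C7, which is doubly bonded to the methylene end C1; that is a vinyl group with no further substituent. On the other side O5 is bonded to the methylene carbon C6, which is joined to C9, and C9 is doubly bonded to C8. C8 carries a methoxy group, and the double bond is drawn cis. In the product `CO[C@H:8]([CH2:1][CH:7]=[O:5])[CH:9]=[CH2:6]`, C8 is a stereocentre that bears the methoxy group, C7 with O5 is an aldehyde, and C6 is a methylene end.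

The list of changes can be read from these two drawings. C1-C8 forms. O5-C6 breaks. C7-O5 rises to a double bond, and so does C6-C9. C1-C7 drops to a single bond, and so does C9-C8. The reacting atoms form a ring of six atoms at the saddle point, and the calculation has it in the boat shape.

A forecaster who saw only the structures worked from there. The forecaster reasoned that both main changes would happen in a single event with no intermediate between ether and aldehyde. The forecaster thought that the methoxy group on C8 would feed electron density into the allyl piece, so that partial positive character there would be supported as the carbon-oxygen bond stretches. It reasoned that the carbon-oxygen cleavage should therefore run ahead of the carbon-carbon bond formation. The forecaster judged that the saddle point would be central. For the height, the forecaster argued that the boat shape and the inward cis methoxy group would add to the cost, while the donor should give some relief.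

Now to the path itself. Two conventions are needed: unless something else is named, an energy here is an electronic energy at B3LYP-D3(BJ)/def2-SVP in the gas phase, and a barrier is counted from the minimum at the reactant end of the path, and bond orders are Wiberg bond orders in the IAO basis and charges are IAO charges.

Look at the two ends of the six-atom chain near the start of the stretch, and at the ether bond: 4% into the stretch of the path in which the bonds change, the electronic energy at B3LYP-D3(BJ)/def2-SVP in the gas phase stands at 16.4 kcal/mol above the minimum at the reactant end of the path; C1-C8 is 2.83 Å long (bond order 0.02), O5-C6 is 1.57 Å long (0.82).

Where is the top? The calculation locates a barrier of 31.2 kcal/mol in electronic energy above the minimum at the reactant end of the path at B3LYP-D3(BJ)/def2-SVP in the gas phase. A single-point energy on the same geometry yields a barrier of 37.0 kcal/mol in electronic energy above the minimum at the reactant end of the path at ωB97M-V/def2-TZVP//B3LYP-D3(BJ)/def2-SVP in the gas phase. On the height, the blind forecast of 31.0 kcal/mol for the barrier in electronic energy above the minimum at the reactant end of the path at B3LYP-D3(BJ)/def2-SVP in the gas phase came out 0.2 kcal/mol too low, which counts as a hit.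

As for the place of the saddle point, the blind forecast that the transition state would be central holds: judged by how far the bond changes have come, the transition state is central.

Beyond the top, look again at the same two distances and ask what is left of the ether bond and what there is of the new carbon-carbon contact: 73% into the stretch of the path in which the bonds change, the electronic energy at B3LYP-D3(BJ)/def2-SVP in the gas phase stands at 22.9 kcal/mol above the minimum at the reactant end of the path; C1-C8 is 2.11 Å long (bond order 0.61), O5-C6 is 2.40 Å long (0.07).

That leaves your question about the sequence. The blind forecast that O5-C6 would change before C1-C8 along the path holds: along the path C1-C8 lags behind O5-C6.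

Concerning the number of stages: the forecast that the path would run in one stage holds: the path runs in one stage.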